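Question: how high is the barrier for the addition of `O=CO` to `C/C=C\N`, judged from related reactions, and how does that judgement compare with the calculation for this reaction itself?

Begin with the drawn structures. In `O[CH:4]=[O:8].C/[CH:9]=[CH:6]\N>>C[CH:9]1[O:8][CH:4](O)[CH:6]1N` two bonds form. C6-C4 forms between the carbon of `C/[CH:9]=[CH:6]\N` that bears the amino group and the carbon of `O[CH:4]=[O:8]`. C9-O8 forms between the carbon that bears the methyl group and the doubly bonded oxygen. C6-C9 drops to a single bond, and C4-O8 drops to a single bond as well. The product `C[CH:9]1[O:8][CH:4](O)[CH:6]1N` is a ring of four atoms, one of them oxygen, and nothing is split off. At the saddle point the reacting atoms C4, C6, C9 and O8 form a ring of four atoms. Which other reactions change the same bonds?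

The class is defined by the bonds that form and change their bond order (C6-C4 and C9-O8 form, and C6-C9 and C4-O8 change their bond order), by two reactant molecules and by the RGD1 data set, computed anew at B3LYP-D3(BJ)/def2-SVP; nothing else is shared by rule. The numbers of the class are counted over 40 of the reactions of this class from the RGD1 data set that we have computed anew, each with a path of our own that joins its two ends.

The geometry comes next. How long are the two new bonds at the saddle points of the related reactions? For the carbon-carbon bond the collected structures give a median C6-C4 length of 1.84 Å at the transition states of the class and a 90th-percentile C6-C4 length of 2.07 Å. For the carbon-oxygen bond they give a 90th-percentile C9-O8 length of 2.36 Å. What does this say about the present pair of molecules? For the carbon-carbon bond, the class card's estimate of 1.83 Å for C6-C4 at the transition state, made without this reaction, came out 0.05 Å too short. For the carbon-oxygen bond, the class card's estimate of 2.14 Å for C9-O8 at the transition state, made without this reaction, came out 0.07 Å too long. The optimised saddle point of this reaction has lengths of 1.88 Å for C6-C4 and 2.07 Å for C9-O8 at the transition state. As for its place along the path, the saddle point is central.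

Now the energies, and a convention is needed for them: the level is ωB97M-V/def2-TZVP//B3LYP-D3(BJ)/def2-SVP in the gas phase and the energies are given in electronic energy, unless something else is named; a barrier is counted from the complex of the two partners. What is the anchor? The related reactions show a median barrier of the class of 58.0 kcal/mol in electronic energy above the complex of the two partners. Alongside it stands a median reaction energy of the class of 8.9 kcal/mol in electronic energy.

How does the judgement turn out for this reaction? In the comparison, the class card's estimate of 57.3 kcal/mol for the barrier in electronic energy above the complex of the two partners at ωB97M-V/def2-TZVP//B3LYP-D3(BJ)/def2-SVP in the gas phase, made without this reaction, came out 11.2 kcal/mol too low. How reliable is this way of judging a barrier over the whole set? The test gives a mean absolute error of 12.3 kcal/mol for the card's own estimate of the barrier in electronic energy (the median of the other members), each member left out in turn. In the same test, for 5% of the members the left-out estimate lies within two kcal/mol of the calculated barrier.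

What remains are the energies of this reaction itself. Between the two ends of its path the calculation finds a reaction energy of 16.1 kcal/mol in electronic energy between the minima at the two ends of the path at ωB97M-V/def2-TZVP//B3LYP-D3(BJ)/def2-SVP in the gas phase. The climb to the four-atom saddle point comes out as a barrier of 68.5 kcal/mol in electronic energy above the complex of the two partners at ωB97M-V/def2-TZVP//B3LYP-D3(BJ)/def2-SVP in the gas phase.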